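`COC(OC)/[C:9]([CH:6](OC)OC)=[O+:8]/[O-:3]>>COC(OC)[C:9](=[C:6](OC)OC)[O:8][OH:3]`

`C1COC(/[C:9](=[O+:8]/[O-:3])[CH:6]2OCCO2)O1>>C1COC([C:9]([O:8][OH:3])=[C:6]2OCCO2)O1`

As drawn, from left to right, either reaction is a 1,4-shift of a hydrogen from the syn alkyl group of a carbonyl oxide to its end oxygen.

The single change between the two structures is one group, drawn twice in each molecule: dimethoxymethyl in the dimethoxymethyl member, 1,3-dioxolan-2-yl in the 1,3-dioxolan-2-yl member. An acetal carbon with two separate methoxy groups in the dimethoxymethyl member has its two oxygen atoms tied by a two-carbon bridge into a five-membered ring in the 1,3-dioxolan-2-yl member. Each reactant is a carbonyl oxide: C9 is doubly bonded to O8, which bears the formal positive charge, and O8 is singly bonded to the terminal O3, which bears the formal negative charge. The changed group sits on C9, in both of that atom's substituent positions. One copy has C6 as its acetal carbon, directly bonded to C9, and C6 bears the transferred hydrogen H6; the other copy stands on C9 and has no atom among the bonds drawn as changing. In both reactions H6-O3 forms and H6-C6 breaks, while C6-C9 rises to a double bond and C9-O8 drops to a single bond. Each product is an uncharged vinyl hydroperoxide, with the chain C9, O8, O3, H6 and with C6 doubly bonded to C9.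

No lower barrier is named where the two lie within 1.0 kcal/mol; for either member a barrier is the height above the reactant at its lowest located minimum; the barriers are given in electronic energy, in the gas phase; both levels use one set of geometries, optimised at B3LYP-D3(BJ)/def2-SVP.

The dimethoxymethyl member comes to a barrier of 19.6 kcal/mol at B3LYP-D3(BJ)/def2-SVP, the 1,3-dioxolan-2-yl member to one of 22.7 kcal/mol; between the two lies a gap of 3.1 kcal/mol, the dimethoxymethyl member being the lower.

At B3LYP-D3(BJ)/def2-TZVP, the dimethoxymethyl member has a barrier of 20.8 kcal/mol and the 1,3-dioxolan-2-yl member one of 23.9 kcal/mol: the dimethoxymethyl member has the lower barrier, by 3.1 kcal/mol.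

The barriers move by +1.2 kcal/mol for the dimethoxymethyl member and by +1.2 kcal/mol for the 1,3-dioxolan-2-yl member between B3LYP-D3(BJ)/def2-SVP and B3LYP-D3(BJ)/def2-TZVP: taken as the 1,3-dioxolan-2-yl member's barrier less the dimethoxymethyl member's, the gap is +3.1 kcal/mol before the change and after, the same to the tenth.

With 82 pairs of 38 reactions of this class counted, a barrier's move has a median size of 1.4 kcal/mol, a gap's move one of 0.4 kcal/mol, and eight of ten gaps move by no more than 0.9 kcal/mol; of the 54 pairs whose gap is called at B3LYP-D3(BJ)/def2-SVP, the order at B3LYP-D3(BJ)/def2-TZVP is the same in 51, the reverse in none and too close to call in 3; this pair is one of those counted.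

When a further pair of the class is taken up, the gap at B3LYP-D3(BJ)/def2-SVP stands for the gap at B3LYP-D3(BJ)/def2-TZVP, give or take 0.9 kcal/mol in eight cases of ten; a barrier by itself moves by 1.4 kcal/mol in the median, at least twice as far as a gap (0.4 kcal/mol); the 0.9 kcal/mol comes from the spread of the gaps' moves and says nothing of the error of either level.

This pair's own move of the gap, 0.0 kcal/mol, lies within the 0.9 kcal/mol that covers eight cases of ten; the pair's order holds: the dimethoxymethyl member has the lower barrier at B3LYP-D3(BJ)/def2-SVP and at B3LYP-D3(BJ)/def2-TZVP.

How often such an estimate holds was counted on some computed cases of the class; for further cases it may hold less often.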